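What does it do to this cycloaddition when the group on the alkyne is a methoxy group in one case and a methyl group in the other?

Let us start with what the drawings tell you. One partner is the nitrone `[CH2:9]=[N+:2]([O-:3])C(C)(C)C`. Its nitrogen N2 carries a tert-butyl group, and its oxygen O3 and its methylene carbon C9 are the two ends that react. The other partner is an alkyne, `[CH:6]#[C:1]OC` in the methoxy member and `[CH:6]#[C:1]C` in the methyl member. Its terminal carbon C6 carries a hydrogen, and its inner carbon C1 carries the group that varies. Two bonds form: C9-C6 and O3-C1. They close the five-membered ring drawn in `COC1=CCN(C(C)(C)C)O1` and `CC1=CCN(C(C)(C)C)O1`. The change therefore sits directly on an atom that gains a bond.

Now take a forecaster who saw only these structures. The forecaster reasoned that C6 would act as the nucleophilic end of the alkyne and would push electron density into C9. It reasoned that C1 would take on partial positive character until O3 bonded to it. The forecaster expected the lone pair of a methoxy group to help at both ends of the alkyne. A methyl group should do both things only weakly. The forecaster concluded that the methoxy member should have the lower barrier by a clear margin.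

For the energies, barriers are counted from the separated molecules; unless something else is named they are given in electronic energy, in the gas phase, at ωB97M-V/def2-TZVP//B3LYP-D3(BJ)/def2-SVP. The blind forecast that the methoxy member would have the lower barrier holds: the barrier in electronic energy above the separated molecules at ωB97M-V/def2-TZVP//B3LYP-D3(BJ)/def2-SVP in the gas phase for the methoxy member, 10.9 kcal/mol, is lower than that for the methyl member, 13.3 kcal/mol. On the size of that difference, the blind forecast of 4.0 kcal/mol for the gap by which the methoxy member would lie below the other, both barriers taken in electronic energy above the separated molecules at ωB97M-V/def2-TZVP//B3LYP-D3(BJ)/def2-SVP in the gas phase, came out 1.6 kcal/mol too large, which counts as a hit.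

In the calculation, the barrier in electronic energy above the separated molecules at ωB97M-V/def2-TZVP//B3LYP-D3(BJ)/def2-SVP in the gas phase of the methoxy member lies 2.4 kcal/mol below that of the methyl member. Beside it stands a second pair of barriers: the barrier in electronic energy above the separated molecules at B3LYP-D3(BJ)/def2-SVP in the gas phase for the methoxy member, 5.7 kcal/mol, is lower than that for the methyl member, 8.5 kcal/mol.

Now to the transition states themselves, where the reacting atoms of each member form a ring of five. A word on terms comes in here: by bond order is meant the Wiberg bond order in the IAO basis, by charge the IAO charge, at B3LYP-D3(BJ)/def2-SVP. Their place on the path is quickly told: the transition state is early in both members. Next come the forming bonds and C9: the two members are about the same in the mean share of their change in bond order that the two forming bonds have made, the charge on C9 and the synchronicity, all at the transition state.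

Look now at the atoms of the forming O3-C1 bond, beginning with the carbon that carries the varied group. At C1, the charge on C1 at the transition state of the methyl member, 0.04 e, is more negative than that at the transition state of the methoxy member, 0.19 e. Its partner in that bond is O3, and the charge on O3 at the transition state of the methoxy member, -0.49 e, is more negative than that at the transition state of the methyl member, -0.46 e.

Where the step ends is worth a glance as well: the reaction energy in electronic energy between the separate, relaxed molecules of the two sides at ωB97M-V/def2-TZVP//B3LYP-D3(BJ)/def2-SVP in the gas phase for the methyl member, -50.6 kcal/mol, is higher than that for the methoxy member, -59.2 kcal/mol.

That leaves the other forming bond, C9-C6, and the terminal carbon on it. At C6, the charge on C6 at the transition state of the methoxy member, -0.36 e, is more negative than that at the transition state of the methyl member, -0.28 e.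

Does the charge on C6 at the transition state go along with the barrier in this pair?

In this pair the lower barrier in electronic energy above the separated molecules at ωB97M-V/def2-TZVP//B3LYP-D3(BJ)/def2-SVP in the gas phase goes with the more negative charge on C6 at the transition state.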